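The bonds to make and break stand on the labelled reaction `c1cc([N+:10](=[CH2:8])[CH-:7][C:5]2=[C:2]([CH3:6])CCC2)co1>>c1cc([N:10]([CH3:8])/[CH:7]=[C:5]2/CCC[C:2]2=[CH2:6])co1`: H6-C8 forms and H6-C6 breaks. As drawn, from left to right, this step is a [1,6] shift of hydrogen from a methyl group, cis to the dipole on the far carbon of the vinyl group, to the methylene end of a vinyl azomethine ylide, giving an N-methyl-1-aminodiene. The reactant is neutral overall and carries two formal charges, the positive one on N10 and the negative one on C7. N10 bears a furan ring, attached through a beta carbon of that ring, and a double bond to C8, which holds two hydrogens. C7 holds one hydrogen and links N10 to C5. The carbocycle of the reactant is a five-membered ring with three methylene groups and one double bond. That double bond joins C5 to C2, and C2 carries the methyl group C6, with H6 among its three hydrogens. The product carries no formal charge. In it, C8 is a methyl group on N10, and N10-C8 drops to a single bond. C6 is a methylene group with two hydrogens, and C6-C2 rises to a double bond. C2-C5 drops to a single bond, and C5-C7 rises to a double bond. C2 and C5 are neighbouring ring atoms, and each bears an exocyclic double bond. The geometries come from B3LYP-D3(BJ)/def2-SVP and stay the same at both levels; by reaction energy is meant the difference between the reactant and the product, each at its lowest located minimum; the comparison is of electronic energies in the gas phase. This step's reaction energy reads -26.9 kcal/mol at M06-2X/def2-TZVP and -28.6 kcal/mol at ωB97M-V/def2-TZVP, a shift of -1.7 kcal/mol. Among the 127 steps counted for this class, the same change of level shifts the reaction energy by -1.7 kcal/mol in the median, by -2.6 kcal/mol to -1.0 kcal/mol in eight of ten; among those counted, this step lies inside that span. With a further step of this class in hand, the class's rule gives that step's reaction energy at ωB97M-V/def2-TZVP as the one at M06-2X/def2-TZVP less 1.7 kcal/mol, allowing 0.9 kcal/mol, that span's farthest reach from its median; what the margin covers is the shift's spread among the counted steps, not the error of either level; a margin of more than half the median (0.9 kcal/mol on 1.7 kcal/mol) leaves the sign of the shift settled in eight cases of ten and its size open between -2.6 kcal/mol and -1.0 kcal/mol: what carries over is which way, not how far. Worked on this step, -26.9 kcal/mol less 1.7 kcal/mol makes -28.6 kcal/mol: the value at ωB97M-V/def2-TZVP, to the tenth; without the median shift the two values lie 1.7 kcal/mol apart.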